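Two bonds have to form in `COC(=O)[CH:1]=[N+:8]=[N-:4].C/[N:2]=[CH:7]/CC(F)(F)F>>COC(=O)[C@H:1]1[N:8]=[N:4][N:2](C)[C@H:7]1CC(F)(F)F`: C1-C7 and N4-N2. Nothing breaks outright in the drawing. C1-N8 drops to a single bond, and C7-N2 drops to a single bond. The step drawn here, read from left to right, is a 1,3-dipolar cycloaddition of a diazo compound to an imine.

Let us put names on the board: partner A is `COC(=O)[CH:1]=[N+:8]=[N-:4]`, which bears C1, N4 and N8, and partner B is `C/[N:2]=[CH:7]/CC(F)(F)F`, which bears N2 and C7. Now the groups. C1 carries the ester group and one hydrogen. N2 carries a methyl group, and C7 carries a methylene that bears the trifluoromethyl group. Reading round the drawn product, we pass C1, N8, N4, N2 and C7, a ring of five atoms.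

Several things are open on this board. Do the new bonds arise on a single climb, or does an intermediate stand between the two sides? How far has each bond come at the saddle point? Which partner gives electrons? What does the whole thing cost?

We take the path itself to begin with: the path runs in one stage. Its saddle point has a single imaginary frequency of 459i cm-1, and the optimised structure there has lengths of 2.08 Å for C1-C7 and 2.06 Å for N4-N2 at the transition state. To follow the electrons we need a scale for bonds: by bond order is meant the Wiberg bond order in the IAO basis, by charge the IAO charge. How far has each new bond come? C1-C7 has made 48% of its change in bond order at the transition state, and N4-N2 has made 34% of its change in bond order. Along the drawn multiple bonds we find C1-N8 with a bond order of 1.13, C7-N2 with a bond order of 1.47 and N8-N4 with a bond order of 2.31. Where between the two ends does this structure lie? The transition state is central.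

Now the electrons, and from here on energies enter too. Energies are given in free energy (harmonic, 1 atm) at B3LYP-D3(BJ)/def2-SVP in the gas phase, unless something else is named, and a barrier is counted from the separated molecules. Among the frontier orbitals, the gap from the HOMO of partner B to the LUMO of partner A, 5.2 eV, is smaller than the gap from the HOMO of partner A to the LUMO of partner B, 6.3 eV. In the charges of the saddle point, partner A has given up 0.08 e of charge at the transition state.

That leaves the cost. For the climb, the calculation gives a barrier of 34.5 kcal/mol in free energy (harmonic, 1 atm) above the separated molecules at B3LYP-D3(BJ)/def2-SVP in the gas phase.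

What does it take to bend each partner into shape? The electronic distortion energy of partner A at B3LYP-D3(BJ)/def2-SVP in the gas phase, 29.5 kcal/mol, is larger than that of partner B, 12.9 kcal/mol. On the same electronic ledger, the 29.5 kcal/mol of electronic energy to distort partner A, the 12.9 kcal/mol of electronic energy to distort partner B and the electronic interaction energy of -22.6 kcal/mol between them add up to the barrier of 19.8 kcal/mol in electronic energy above the separated molecules at B3LYP-D3(BJ)/def2-SVP in the gas phase.

And where does the step end? The two sides stand apart by a -1.2 kcal/mol reaction energy in free energy (harmonic, 1 atm) between the separate, relaxed molecules of the two sides at B3LYP-D3(BJ)/def2-SVP in the gas phase.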